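`COC[C:7]#[N+:5][S-:2].C[C:9](c1c(F)c(F)c(F)c(F)c1F)=[O:8]`

Two bonds have to be made, C7-C9 and S2-O8, and the step as drawn is `COC[C:7]#[N+:5][S-:2].C[C:9](c1c(F)c(F)c(F)c(F)c1F)=[O:8]>>COC[C:7]1=[N:5][S:2][O:8][C@:9]1(C)c1c(F)c(F)c(F)c(F)c1F`. No atom leaves. C9-O8 drops to a single bond. C7-N5 is drawn triple on the left and double on the right.

I read the partners one at a time. In `COC[C:7]#[N+:5][S-:2]` the chain runs from C7 through N5 to S2, with the positive formal charge on N5 and the negative one on S2. C7 carries a methoxymethyl group. In `C[C:9](=[O:8])c1c(F)c(F)c(F)c(F)c1F`, O8 is double-bonded to C9, and C9 carries a methyl group and a phenyl ring with five fluorine atoms. The new bonds join the two ends of the chain to the two ends of the carbonyl group, so a ring closes. I count its atoms in `COC[C:7]1=[N:5][S:2][O:8][C@:9]1(C)c1c(F)c(F)c(F)c(F)c1F`: C7, N5, S2, O8 and C9, five in all.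

As drawn, from left to right, this step is a 1,3-dipolar cycloaddition of a nitrile sulfide to a carbonyl group. This way round is one of two ways in which these two partners could add; calculation alone does not settle which way such partners take in an experiment.

Now I want numbers. The saddle point and the minima on both sides were optimised at B3LYP-D3(BJ)/def2-SVP in the gas phase. Every other level here is a single point on those geometries. Energies are given in electronic energy at B3LYP-D3(BJ)/def2-SVP in the gas phase and a barrier is counted from the separated molecules, unless something else is named. I have three questions. What does each other level do to the barrier? How high is the barrier at each level? And what is the reaction energy at each?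

I take the shifts one at a time. I start with a level that has a different basis set and a different functional name: going from B3LYP-D3(BJ)/def2-SVP to B3LYP/6-31G(d)//B3LYP-D3(BJ)/def2-SVP, in electronic energy in the gas phase, raises the barrier, counted from the separated molecules, by 13.5 kcal/mol. The next level keeps that basis set: going from B3LYP-D3(BJ)/def2-SVP to B3LYP-D3(BJ)/6-31G(d)//B3LYP-D3(BJ)/def2-SVP, in electronic energy in the gas phase, raises the barrier, counted from the separated molecules, by 1.2 kcal/mol. Now I take the functional of the geometry's own level on a third basis set: going from B3LYP-D3(BJ)/def2-SVP to B3LYP-D3(BJ)/def2-TZVP//B3LYP-D3(BJ)/def2-SVP, in electronic energy in the gas phase, raises the barrier, counted from the separated molecules, by 4.8 kcal/mol. Another functional comes in on that same basis set: going from B3LYP-D3(BJ)/def2-SVP to M06-2X/def2-TZVP//B3LYP-D3(BJ)/def2-SVP, in electronic energy in the gas phase, raises the barrier, counted from the separated molecules, by 8.0 kcal/mol. Last, I go back to the basis set of the geometry's own level with a further functional: going from B3LYP-D3(BJ)/def2-SVP to ωB97X-D/def2-SVP//B3LYP-D3(BJ)/def2-SVP, in electronic energy in the gas phase, raises the barrier, counted from the separated molecules, by 4.0 kcal/mol.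

Now the barriers themselves, in that same order, with the geometry's own level at the head. On the geometries optimised at B3LYP-D3(BJ)/def2-SVP, the saddle point's and those of the minima on both sides, the barrier in electronic energy above the separated molecules in the gas phase comes to 11.5 kcal/mol at B3LYP-D3(BJ)/def2-SVP, 25.0 kcal/mol at B3LYP/6-31G(d), 12.7 kcal/mol at B3LYP-D3(BJ)/6-31G(d), 16.3 kcal/mol at B3LYP-D3(BJ)/def2-TZVP, 19.5 kcal/mol at M06-2X/def2-TZVP and 15.5 kcal/mol at ωB97X-D/def2-SVP.

That leaves the two ends of the step, the separated partners and the ring. I keep the same order of levels. I begin with the geometry's own level, where the step carries a -15.7 kcal/mol reaction energy between the separate, relaxed molecules of the two sides, in electronic energy at B3LYP-D3(BJ)/def2-SVP in the gas phase. The first single point brings a -3.9 kcal/mol reaction energy between the separate, relaxed molecules of the two sides, in electronic energy at B3LYP/6-31G(d)//B3LYP-D3(BJ)/def2-SVP in the gas phase. Its neighbour on the same basis set brings a -16.0 kcal/mol reaction energy between the separate, relaxed molecules of the two sides, in electronic energy at B3LYP-D3(BJ)/6-31G(d)//B3LYP-D3(BJ)/def2-SVP in the gas phase. Then I write down a -14.0 kcal/mol reaction energy between the separate, relaxed molecules of the two sides, in electronic energy at B3LYP-D3(BJ)/def2-TZVP//B3LYP-D3(BJ)/def2-SVP in the gas phase. Next comes a -19.9 kcal/mol reaction energy between the separate, relaxed molecules of the two sides, in electronic energy at M06-2X/def2-TZVP//B3LYP-D3(BJ)/def2-SVP in the gas phase. My list closes with a -19.5 kcal/mol reaction energy between the separate, relaxed molecules of the two sides, in electronic energy at ωB97X-D/def2-SVP//B3LYP-D3(BJ)/def2-SVP in the gas phase.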